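Look at the reaction as drawn, `[H]/N=[C:3](/C)[O:9][CH2:7][C:8](=C)C>>[O:9]=[CH2:7].[H]/N=[C:3](\C)[C:8](=C)C`, and at what sits on the reacting atoms: C3 is an imine carbon, with a double bond to a nitrogen that carries a hydrogen, and it also bears a methyl group and O9, while C8 bears a methyl group and a methylene end.

In this step, as in every member of its class, a carbon-carbon bond forms, a carbon-carbon bond breaks, a carbon-oxygen bond breaks and a carbon-oxygen single bond becomes a double bond; the members are steps that start from one molecule, all from two public data sets and recomputed here. The sorting looks at the changing bonds and at which of them share an atom, at nothing beyond in the molecule; the members hold up to 10 non-hydrogen atoms.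

What is the molecule you start from? It is an imidate, an open chain with no ring in it. O9 links C3 to C7, and C7 is a carbon with two hydrogens that joins O9 to C8. Where, then, do C3 and C8 stand in the chain? They stand apart, with O9 and C7 between them. Which bonds go? C3-O9 breaks and C7-C8 breaks. Where do the four reacting atoms meet? At the saddle point C3, O9, C7 and C8 form a ring of four atoms. And what comes out? You get two molecules. C7 and O9 leave as formaldehyde, `[CH2:7]=[O:9]`, where C7-O9 rises to a double bond. The other molecule is the imine `[H]/N=[C:3](\C)[C:8](=C)C`, with C3-C8 as its new bond: C3 now bears C8 in place of O9.

Gas phase, electronic energies, barriers from the minimum at the reactant end of the path; the geometries come from B3LYP-D3(BJ)/def2-SVP. The barrier of this step: 98.9 kcal/mol at M06-2X/def2-TZVP; 98.4 kcal/mol at ωB97M-V/def2-TZVP; the move, -0.5 kcal/mol. Eight of ten of the 107 steps of its class computed alike show a move between -2.2 kcal/mol and 0.0 kcal/mol, with a median of -1.2 kcal/mol: this step lies inside that span. With the median of the class added, the barrier at M06-2X/def2-TZVP met the one at ωB97M-V/def2-TZVP within 1.2 kcal/mol in eight of ten or more of the counted steps; the same sum and allowance serve for a next step computed alike. If nothing is added, this step's barrier at M06-2X/def2-TZVP is 0.5 kcal/mol off the one at ωB97M-V/def2-TZVP; the class's median added gives a sum of 97.7 kcal/mol, 0.7 kcal/mol away: within the allowance; for this one step adding the median widens the miss. This step belongs to the 107 steps counted.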